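`C[O:1]/[C:8](N)=[CH:6]\[C:2]#N`

What does it take to make O1-C2 and to break C6-C2 and C8-O1 in `C[O:1]/[C:8](N)=[CH:6]\[C:2]#N>>C[O:1][C:2]#N.N[C:8]#[CH:6]`, and what barrier does the step carry? A carbon-oxygen bond forms, a carbon-carbon bond breaks, a carbon-oxygen bond breaks and a carbon-carbon double bond becomes a triple bond: this step and the other members of its class, steps that start from one molecule, taken from a public data set and computed anew, share this pattern of bonds. Of a structure only the changing bonds, and which of them have an atom in common, decide on membership; 10 non-hydrogen atoms is the largest member's size. The reactant is one open-chain molecule built on the double bond C8-C6. C8 carries two groups besides that double bond: a methoxy group, bonded through its oxygen O1, and an amino group. C6 carries one hydrogen and a cyano group, bonded through the cyano carbon C2. As drawn, O1 and C2 stand cis across the double bond, each on its own alkene carbon. At the saddle point the reacting atoms O1, C2, C6 and C8 form a ring of four atoms. One molecule gives two. The new O1-C2 bond joins the methoxy oxygen to the cyano carbon, and the product that holds it is methyl cyanate, where C2 bears O1 and its triple-bonded nitrogen. The second product is ethynamine, where C8 and C6 are joined by a triple bond, C8 bears the amino group and C6 bears its hydrogen. Electronic energies in the gas phase, barriers from the minimum at the reactant end of the path; both levels on geometries from B3LYP-D3(BJ)/def2-SVP. This step's barrier reads 98.7 kcal/mol at M06-2X/def2-TZVP and 95.4 kcal/mol at ωB97M-V/def2-TZVP, a move by -3.3 kcal/mol. That move has a median of -2.3 kcal/mol in its class (87 steps computed alike) and runs from -3.5 kcal/mol to -1.5 kcal/mol in eight of ten: this step lies inside that span. For a next step of this class computed alike, add the class's median to its barrier at M06-2X/def2-TZVP and allow 1.2 kcal/mol either way for the barrier at ωB97M-V/def2-TZVP: the sum lay that near in eight of ten or more of the steps counted. Taken as it is, this step's barrier at M06-2X/def2-TZVP misses the one at ωB97M-V/def2-TZVP by 3.3 kcal/mol; the sum with the median, 96.4 kcal/mol, is 1.0 kcal/mol off, within the allowance. The 87 steps counted include this step.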